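`COC(=O)Oc1cccc[c:2]1[O:5]/[C:8](C)=[N:3]/C`

On the benzene ring of the reactant, C2 bears O5, and the adjacent ring carbon bears the oxygen of a methyl carbonate group. O5 links C2 to C8; C8 carries a methyl group and a double bond to N3, and N3 carries a second methyl group. The reaction as drawn is `COC(=O)Oc1cccc[c:2]1[O:5]/[C:8](C)=[N:3]/C>>COC(=O)Oc1cccc[c:2]1[N:3](C)[C:8](C)=[O:5]`. The step drawn here, read from left to right, is a Chapman rearrangement.

The reactant, `C/[N:3]=[C:8](\C)[O:5][c:2]1ccccc1OC(=O)OC`, is an imidate: C8 stands between O5 and N3, with a single bond to the oxygen and a double bond to the nitrogen. Its carbonate group holds three oxygen atoms, two of them in the chain that joins the ring to the terminal methyl group. The reacting atoms are C2, O5, C8 and N3. The carbonate group, the ring carbon that bears it, the four ring hydrogens and the methyl groups on C8 and N3 appear unchanged on both sides of the arrow, and reactant and product are isomers. One bond forms and one breaks: C2-N3 forms and C2-O5 breaks. In the same step, O5-C8 rises to a double bond and C8-N3 drops to a single bond. The product, `COC(=O)Oc1cccc[c:2]1[N:3](C)[C:8](C)=[O:5]`, is a tertiary amide. New in it are the C2-N3 bond and the carbonyl group made up of C8 and O5: N3 now bears the benzene ring, its methyl group and C8, while O5 is bonded to C8 alone.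

On geometries from B3LYP-D3(BJ)/def2-SVP throughout: electronic energies in the gas phase, with barriers from the reactant at its lowest located minimum. 39.7 kcal/mol at B3LYP-D3(BJ)/def2-SVP, 40.1 kcal/mol at ωB97M-V/def2-TZVP: this step's barrier moves by +0.4 kcal/mol between the two. Its class, 117 steps computed alike, has a median of +0.3 kcal/mol for that change, with eight of ten from -0.8 kcal/mol to +1.3 kcal/mol: this step lies inside that span. A small median move, +0.3 kcal/mol: what counts on a next step of this class computed alike is the allowance, 1.1 kcal/mol around the barrier at B3LYP-D3(BJ)/def2-SVP with the median added: it held in eight of ten or more of these steps. On this step itself 39.7 kcal/mol with the median added gives 40.0 kcal/mol, 0.1 kcal/mol from the 40.1 kcal/mol at ωB97M-V/def2-TZVP: within that allowance; taken as it is, the barrier at B3LYP-D3(BJ)/def2-SVP misses that at ωB97M-V/def2-TZVP by 0.4 kcal/mol; this step is one of the 117 steps counted.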